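Groups at the reacting atoms, read off the drawing: the imine `C/[N:1]=[CH:2]/c1ccco1` carries a methyl group on N1 and a furan ring on C2, and C2 also bears one hydrogen of its own. The furan ring has five atoms, four carbons and one oxygen, and its point of attachment is a ring carbon right next to that oxygen. The other molecule is the amine borane `[BH3-:6][NH3+:5]`, which has nothing on it but hydrogens: three on boron, three on nitrogen, with a formal minus charge on B6 and a formal plus charge on N5. The whole step, with labels: `[BH3-:6][NH3+:5].C/[N:1]=[CH:2]/c1ccco1>>[BH2:6][NH2:5].C[NH:1][CH2:2]c1ccco1`. The step drawn here, read from left to right, is a transfer of two hydrogens from an amine borane to an imine.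

Of the six hydrogens of the amine borane, two move: H5 on N5 and H6 on B6. H5 ends on the imine nitrogen and H6 on the imine carbon. So two bonds break, H5-N5 and B6-H6, and two form, H5-N1 and H6-C2. C2-N1 is the double bond of the imine, and it drops to a single bond. B6-N5 is drawn as a single bond on both sides of the arrow. New on the right: in the amine `C[NH:1][CH2:2]c1ccco1`, N1 bears the former H5 beside its methyl group, and C2 bears the former H6, so that C2 is a methylene group between nitrogen and the furan ring. In `[BH2:6][NH2:5]`, B6 and N5 have two hydrogens each and no formal charges.

Counted from the separated molecules: electronic energies, gas phase, geometries from B3LYP-D3(BJ)/def2-SVP throughout. The barrier of this step: 6.7 kcal/mol at B3LYP-D3(BJ)/def2-SVP; 11.0 kcal/mol at B3LYP-D3(BJ)/def2-TZVP; the move, +4.3 kcal/mol. For that change the class's median is +4.4 kcal/mol over 52 steps computed alike; eight of ten lie between +4.1 kcal/mol and +5.5 kcal/mol; this step lies inside that span. In eight of ten or more of these steps the class's median, added to the barrier at B3LYP-D3(BJ)/def2-SVP, gave the barrier at B3LYP-D3(BJ)/def2-TZVP to within 1.1 kcal/mol: on a next step of the class computed alike allow for that much. On this step itself 6.7 kcal/mol with the median added gives 11.1 kcal/mol, 0.1 kcal/mol from the 11.0 kcal/mol at B3LYP-D3(BJ)/def2-TZVP: within that allowance; without the median added the miss is 4.3 kcal/mol; this step is itself among the 52 steps counted.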